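Student: What happens to the bonds when this diazo compound meets this alkyne, and how high is the barrier?

Tutor: Let us start at the reactant end of the path and read the two structures as drawn. The whole reaction, with labels on the reacting atoms, is `CC(=O)[CH:8]=[N+:7]=[N-:2].Fc1cccc(C[C:3]#[CH:6])c1>>CC(=O)[C@H:8]1[N:7]=[N:2][C:3](Cc2cccc(F)c2)=[CH:6]1`.

On the left stands `CC(=O)[CH:8]=[N+:7]=[N-:2]`. Its chain of three atoms runs C8, N7, N2. C8 carries one hydrogen and a carbonyl group with a methyl group on it, and it is joined to N7 by a double bond. N7 is joined to N2 by a double bond as well. N7 has the formal positive charge and N2 the formal negative charge.

The second molecule is `Fc1cccc(C[C:3]#[CH:6])c1`. C6 is the end of the triple bond and carries a hydrogen. C3, the other carbon of that triple bond, carries a methylene group, and this leads to a benzene ring with a fluorine on it.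

Now look at the right-hand side, `CC(=O)[C@H:8]1[N:7]=[N:2][C:3](Cc2cccc(F)c2)=[CH:6]1`. C8, N7, N2, C3 and C6 make up a ring of five atoms, with no formal charge left on N7 or N2. Comparing the two sides, two bonds form: C8-C6 and N2-C3. C8-N7 drops to a single bond, and C6-C3, drawn triple on the left, is drawn double in the ring.

As drawn, from left to right, this step is a 1,3-dipolar cycloaddition of a diazo compound to an alkyne.

The optimised transition state has its reacting atoms in a ring of five atoms, and it is s-trans: the carbonyl group on C8 has its oxygen on the side of its bond to C8 away from the double bond C8-N7.

Now for the path itself. Here the level is B3LYP-D3(BJ)/def2-SVP in the gas phase, energies are told in electronic energy and a barrier is measured from the complex of the two partners, save where something else is named. By bond order is meant the Wiberg bond order in the IAO basis. Keep your eye on C8 and C6, and on N2 and C3. 4% into the stretch of the path in which the bonds change, the electronic energy at B3LYP-D3(BJ)/def2-SVP in the gas phase stands at 12.9 kcal/mol above the complex of the two partners; C8-C6 is 2.52 Å long (bond order 0.07), N2-C3 is 2.55 Å long (0.06).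

Where does the transition state lie? The transition state lies at 32% of the stretch of the path in which the bonds change.

How high does it stand? The calculation gives a barrier that comes to 21.2 kcal/mol above the complex of the two partners, in electronic energy at B3LYP-D3(BJ)/def2-SVP in the gas phase. Beside it stands a barrier that comes to 23.4 kcal/mol above the complex of the two partners, in electronic energy at ωB97M-V/def2-TZVP//B3LYP-D3(BJ)/def2-SVP in the gas phase.

Is this transition state early or late? Early or late is judged here by the bond orders: on average the two forming bonds have come 28% of their way at the transition state (early under 40%, late over 60%), which makes it early; the place on the way, in per cent of the stretch, is a second measure.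

Along the path the bonds change in one stage.

Go on now with C8-C6 and N2-C3. 52% into the stretch of the path in which the bonds change, the electronic energy at B3LYP-D3(BJ)/def2-SVP in the gas phase stands at 14.4 kcal/mol above the complex of the two partners; C8-C6 is 1.97 Å long (bond order 0.62), N2-C3 is 2.08 Å long (0.52). At 52% of that stretch the path is not yet at its end: the energy there lies 54.3 kcal/mol above the minimum at the product end of the path. The step as a whole carries a reaction energy that comes to -39.9 kcal/mol between the minima at the two ends of the path, in electronic energy at B3LYP-D3(BJ)/def2-SVP in the gas phase.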